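`CC[C:4](=[O:6])/[CH:7]=[C:2](/C)[O:1][C:9](=O)c1ccncc1`

You have one bond to make, O6-C9, and one to break, O1-C9, in this reaction: `CC[C:4](=[O:6])/[CH:7]=[C:2](/C)[O:1][C:9](=O)c1ccncc1>>CC/[C:4]([O:6][C:9](=O)c1ccncc1)=[CH:7]/[C:2](C)=[O:1]`. The step drawn here, read from left to right, is a 1,5-shift of an acyl group between the two oxygens of an enol ester of a 1,3-dicarbonyl compound. What are you looking at on the left? Read the chain from the ethyl end. C4 carries the ethyl group, a double bond to O6, and C7. C7 carries one hydrogen and a double bond to C2. C2 carries a methyl group and O1, and across that double bond C4 and O1 stand cis as drawn. O1 is the ester oxygen, and its other bond goes to C9. And C9? It is the carbonyl carbon of the acyl group, with its own doubly bound oxygen and a pyridine ring, attached at the ring carbon opposite the nitrogen. No bond of that ring and no bond of that carbonyl changes in the drawing. Which bonds change besides the two you began with? Four, all along the chain. C2-O1 rises to a double bond. C4-C7 rises to a double bond. O6-C4 drops to a single bond. C7-C2 drops to a single bond. The methyl group on C2, the ethyl group on C4 and the hydrogen on C7 stay where they are. What is new on the right? O6 is now the ester oxygen, bound to C4 and C9, O1 is a ketone oxygen on C2, and C2 and O6 stand cis across the new double bond at C4. The geometries come from B3LYP-D3(BJ)/def2-SVP; the barriers, electronic energies in the gas phase, count from the reactant at its lowest located minimum. +0.7 kcal/mol: by so much this step's barrier moves from B3LYP-D3(BJ)/def2-SVP, 14.5 kcal/mol, to ωB97M-V/def2-TZVP, 15.2 kcal/mol. Eight of ten of the 160 steps of its class computed alike show a move between +1.0 kcal/mol and +2.9 kcal/mol, with a median of +1.8 kcal/mol: this step lies under the lower end of that span. In eight of ten or more of these steps the class's median, added to the barrier at B3LYP-D3(BJ)/def2-SVP, gave the barrier at ωB97M-V/def2-TZVP to within 1.1 kcal/mol: on a next step of the class computed alike allow for that much. For this step too the sum came within the allowance: 16.3 kcal/mol, 1.1 kcal/mol from its barrier at ωB97M-V/def2-TZVP.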